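`C[C:7](c1ccccc1)=[N+:6]=[N-:2].[CH2:4]=[CH2:3]`

I start with the ring. Five atoms take part: C7, N6, N2, C3 and C4. Three of them come from one molecule, `C[C:7](c1ccccc1)=[N+:6]=[N-:2]`, where C7 is joined to N6 and N6 to N2. Two come from the other, `[CH2:4]=[CH2:3]`, where C4 is joined to C3. Ethene brings nothing but its two methylene ends. C7 carries a methyl group and a phenyl group. As drawn, N6 has the positive formal charge and N2 the negative one.

Now the product, `C[C@:7]1(c2ccccc2)[N:6]=[N:2][CH2:3][CH2:4]1`. I go round its ring atom by atom: C7, N6, N2, C3, C4, and back to C7. Two of these links are absent in the starting molecules. C7-C4 forms. N2-C3 forms. Then the links that were already there. C7-N6 drops to a single bond. C4-C3 drops to a single bond. N6 and N2 are joined by a double bond in both drawings, and both formal charges are gone in the product. C7 ends with four different neighbours, a stereocentre.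

That fixes what has to happen. It leaves open how it happens. I write my questions down. Where do the ends stand at the start of the stretch in which the bonds change? Where on that stretch is the top? How high is the top? Does the path run in a single sweep, or does it pause somewhere? How do the two new bonds compare at the top?

I need two conventions, and I settle them now. For the energies, barriers are counted from the complex of the two partners; unless something else is named they are given in electronic energy, in the gas phase, at B3LYP-D3(BJ)/def2-SVP. For the bonds, the bond orders are of Wiberg's kind, in the IAO basis.

I begin at the reactant end. What I look at there is the two gaps, C7 to C4 and N2 to C3, and the energy that goes with them. In the calculation, at 3% of the stretch of the path in which the bonds change the electronic energy at B3LYP-D3(BJ)/def2-SVP in the gas phase is 6.4 kcal/mol above the complex of the two partners, with C7-C4 at 2.64 Å (bond order 0.06), N2-C3 at 2.60 Å (0.06).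

I move on along the path and look for the top. As computed, the transition state lies at 42% of the stretch of the path in which the bonds change. That gives a place, and I also want a verdict on it. Judged by how far the bond changes have come, the transition state is early.

Then the two new bonds at that place. C7-C4 and N2-C3 are about equally far along at the transition state.

Then the shape of the whole path. The path runs in one stage.

Now I step just beyond the top. I look at the same two gaps again, at their bond orders, and at the energy. There, at 49% of the stretch of the path in which the bonds change the electronic energy at B3LYP-D3(BJ)/def2-SVP in the gas phase is 14.7 kcal/mol above the complex of the two partners, with C7-C4 at 2.14 Å (bond order 0.46), N2-C3 at 2.14 Å (0.44).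

The height remains. The path's own top corresponds to a barrier in electronic energy above the complex of the two partners at B3LYP-D3(BJ)/def2-SVP in the gas phase that comes to 15.5 kcal/mol. On the same geometries, the second method yields a barrier in electronic energy above the complex of the two partners at ωB97M-V/def2-TZVP//B3LYP-D3(BJ)/def2-SVP in the gas phase that comes to 17.3 kcal/mol.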